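What could the forecaster see? The structures, the list of bonds that change, the method and the medium. It saw nothing of the calculation itself. I start from the same place.

I look at the reactant `C[C:4]1=[N:7][C:8](N)=[CH:9]CN1N`. It is a six-membered ring. C4 carries a methyl group and is drawn with a double bond to N7. N7 is joined to C8, which bears an amino group. C8 is drawn with a double bond to C9. Four atoms in a row, two double bonds. The rest of the ring is a methylene group and a nitrogen that carries its own amino group.

Now the product `C[C:4]12N(N)C[CH:9]1[C:8](N)=[N:7]2`. C4-C9 forms. C8-C9 drops to a single bond. C8-N7 rises to a double bond. C4-N7 drops to a single bond. I count the rings. C4, N7, C8 and C9 make a ring of four atoms. C4, the ring nitrogen, the methylene carbon and C9 make another ring of four atoms. So two four-membered rings share the new bond.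

How did the forecaster go on from there? The forecaster reasoned that joining the two ends of the four-atom chain is an electrocyclic closure. It reasoned that two fused small rings and the loss of conjugation should make the product costly. The forecaster concluded that the step should run strongly uphill, and that the transition state should therefore be late. It thought that the amino group on C8 and the nitrogen N7 would give the closure a polar side, which should ease the approach of the ends somewhat. The forecaster argued that the ring would hamper the twist that such a closure normally uses. The barrier was expected to stand above usual pericyclic values. For a late transition state the forming bond should already be rather short, the forecaster reasoned.

Now the calculation. I fix the convention: unless something else is named, an energy here is an electronic energy at B3LYP-D3(BJ)/def2-SVP in the gas phase, and a barrier is counted from the minimum at the reactant end of the path. I fix the other one too: by bond order is meant the Wiberg bond order in the IAO basis, by charge the IAO charge.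

I take the shape of the path: the path runs in one stage. At the saddle point the calculation gives C4-C9 measuring 2.08 Å at the transition state and C4-C9 with a bond order of 0.48. The other ring bonds there are C8-C9 with a bond order of 1.11, C8-N7 with a bond order of 1.51 and C4-N7 with a bond order of 1.10. On the new bond, C4-C9 has covered 48% of the way to its product bond order. The closed bond appears as C4-C9 measuring 1.56 Å at the product end of the path.

What about the polar side? The calculation gives a charge of -0.31 e on C9 at the reactant end of the path and a charge of 0.26 e on C4. Then come a charge of -0.39 e on C9 at the transition state and a charge of 0.32 e on C4.

How high is the climb? The calculation gives a barrier of 58.2 kcal/mol in electronic energy above the minimum at the reactant end of the path at B3LYP-D3(BJ)/def2-SVP in the gas phase. For the whole step it gives a reaction energy of 39.5 kcal/mol in electronic energy between the minima at the two ends of the path at B3LYP-D3(BJ)/def2-SVP in the gas phase. I check the other methods: on this one geometry the barrier in electronic energy above the minimum at the reactant end of the path in the gas phase comes to 58.0 kcal/mol at M06-2X/def2-TZVP, 54.8 kcal/mol at ωB97M-V/def2-TZVP and 58.2 kcal/mol at B3LYP-D3(BJ)/def2-SVP.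

Now item by item. On the barrier: the blind forecast of 48.0 kcal/mol for the barrier in electronic energy above the minimum at the reactant end of the path at B3LYP-D3(BJ)/def2-SVP in the gas phase came out 10.2 kcal/mol too low. On the position of the saddle point: the blind forecast that the transition state would be late does not hold: the saddle point is central. On the forming bond: the blind forecast of 2.02 Å for C4-C9 at the transition state came out 0.06 Å too short, which counts as a hit.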